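The reactant `C=C[CH:3]([OH:7])C[C:6](C)=[O:8]` has two oxygen-bearing carbons with one methylene group between them. C3 holds a vinyl group, the hydrogen H3 and the hydroxyl oxygen O7, which in turn holds H7. C6 holds a methyl group and is double-bonded to O8. In the product `C=C[C:3](=[O:7])C[CH:6](C)[OH:8]` the roles are swapped: C3 is the carbonyl carbon, next to the vinyl group, and C6 is the carbinol carbon with its methyl group.

Setting the two drawings side by side gives the list of changes. C3-H3 breaks and C6-H3 forms. O7-H7 breaks and O8-H7 forms. C3-O7 rises to a double bond and C6-O8 drops to a single bond. No carbon-carbon bond is touched. The six reacting atoms C3, H3, C6, O8, H7 and O7 form a ring at the transition state.

What would one expect from the drawings alone? The forecaster pictured H3 leaving C3 as a hydride and H7 going from oxygen to oxygen as a proton, both in one event. The forecaster reasoned that the vinyl group should help by steadying positive character at C3. It reasoned further that hydride transfer between two carbons without a catalyst would need a bent, compressed geometry, and that the ring would have to carry the proton bridge as well, so the barrier should be high. On the proton, the forecaster thought that transfer between oxygens would be cheap and would respond to the charge building up on both oxygens. It expected H7 to sit close to the middle between O7 and O8, with the O7-H7 distance slightly the shorter of the two. It also expected the breaking of O7-H7 to be slightly further along than the forming of O8-H7.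

Now the saddle point itself. The calculation gives lengths of 1.39 Å for C6-H3 and 1.47 Å for O8-H7 and 1.59 Å for C3-H3 and 1.07 Å for O7-H7 at the transition state. On the old bond of the proton: the forecast of 1.20 Å for O7-H7 is 0.13 Å longer than the calculated value and counts as a hit. On its new bond: the forecast of 1.22 Å for O8-H7 is 0.25 Å shorter than the calculated value.

Distances say how the atoms stand, and bond orders say how much bonding is there. For these, the charges are IAO charges and the bond orders are of Wiberg's kind, in the IAO basis, at B3LYP-D3(BJ)/def2-SVP on the data set's geometries. For the hydrogen between the two carbons, C3-H3 has made 64% of its change in bond order at the transition state, and C6-H3 has made 53% of its change in bond order. For the hydrogen between the two oxygens, O7-H7 has made 28% of its change in bond order, and O8-H7 has made 27% of its change in bond order. On the two oxygen-hydrogen bonds: the blind forecast that O7-H7 would be further along than O8-H7 at the transition state does not hold: O7-H7 and O8-H7 are about equally far along at the transition state. Comparing the carbon side of the ring with the oxygen side, at the transition state, O7-H7 is less advanced than C3-H3, and C6-H3 is further along than O8-H7 at the transition state.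

Does H3 carry negative charge at this point? The calculation gives a charge of 0.03 e on H3 at the transition state, next to a charge of 0.34 e on H7. The two carbon-oxygen bonds show a bond order of 1.26 for C3-O7 and a bond order of 1.37 for C6-O8. For the ring as a whole, on average the four forming and breaking bonds stand at 43% of their change in bond order, and the saddle point is central.

How high is the barrier? A word on conventions comes before any energy: the level is B3LYP-D3/TZVP in the gas phase and the energies are given in electronic energy, unless something else is named; a barrier is counted from the reactant as the data set optimised it on its own. The saddle point and the energies, at B3LYP-D3/TZVP, come from the RGD1 data set, which assigned the saddle point to this reaction with a trained classifier and reports no path followed from it at a DFT level; ours, on the data set's geometries, are the bond orders and charges, at B3LYP-D3(BJ)/def2-SVP. The calculation gives a 54.0 kcal/mol barrier in electronic energy at B3LYP-D3/TZVP in the gas phase (above the reactant as the data set optimised it on its own). On that height: the blind forecast of 38.0 kcal/mol for the barrier in electronic energy at B3LYP-D3/TZVP in the gas phase (above the reactant as the data set optimised it on its own) lies 16.0 kcal/mol under the calculated value. For the two sides, the calculation gives a reaction energy in electronic energy at B3LYP-D3/TZVP in the gas phase (between the molecules of the two sides, each as the data set optimised it on its own) that comes to -3.9 kcal/mol. For the way back it gives a reverse barrier in electronic energy at B3LYP-D3/TZVP in the gas phase (above the product as the data set optimised it on its own) that comes to 57.8 kcal/mol.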